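The bonds to be made and broken can be named by the atom labels of the reaction as drawn, `C=CC[N:3]=[N+:6]=[N-:9].C[C:8]#[C:5]Br>>C=CC[n:3]1[n:6][n:9][c:8](C)[c:5]1Br`. The step drawn here, read from left to right, is a 1,3-dipolar cycloaddition of an azide to an alkyne. Two bonds form, N3-C5 and N9-C8, and each joins a nitrogen of `C=CC[N:3]=[N+:6]=[N-:9]` to a carbon of `C[C:8]#[C:5]Br`. No bond breaks as drawn: every pair of atoms bonded in the reactants is still bonded in the product. Three bonds are drawn differently on the two sides. N3-N6 and N6-N9 are the two double bonds of the azide chain, and C5-C8 is the triple bond of the alkyne; all three stand as ring bonds in the product.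

The azide carries an allyl group. Its chain of three nitrogens runs from N3, which is attached to the methylene carbon of that group, through N6, with a formal positive charge, to the end atom N9, with a formal negative charge. The allyl group ends in a carbon-carbon double bond, which is drawn unchanged on both sides, and none of its atoms bears a label. In the alkyne, C5 carries a bromine atom and C8 a methyl group, and the two ends of the molecule are therefore distinct. The labels pair N3 with the bromine-bearing C5 and N9 with the methyl-bearing C8.

What is new in the product is a triazole, a ring of five atoms that runs N3, N6, N9, C8, C5. In it N6 and N9 are ring nitrogens with nothing attached beyond the ring, N3 bears the allyl group, C5 the bromine atom and C8 the methyl group.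

Geometries from B3LYP-D3(BJ)/def2-SVP; on them electronic energies in the gas phase, barriers from the separated molecules. 22.3 kcal/mol at B3LYP/def2-SVP, 14.3 kcal/mol at B3LYP-D3(BJ)/def2-SVP: this step's barrier moves by -8.0 kcal/mol between the two. Its class, 125 steps computed alike, has a median of -6.6 kcal/mol for that change, with eight of ten from -8.0 kcal/mol to -5.2 kcal/mol: this step lies at the lower edge of that span. Add the class's median to a barrier at B3LYP/def2-SVP: in eight of ten or more of these steps the sum lay within 1.4 kcal/mol of the barrier at B3LYP-D3(BJ)/def2-SVP; on a next step of the class allow for as much. For this step the sum is 15.7 kcal/mol and the barrier at B3LYP-D3(BJ)/def2-SVP 14.3 kcal/mol: 1.4 kcal/mol apart, within the allowance.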